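`[CH:7]#[N+:6][NH-:3].CC[C:4]#[C:8]C(=O)OC`

What has to be known about a ring closure is which atoms make the ring, so that is where I begin. The ring in which the bonds change has five members: N3, N6 and C7 from one partner, C8 and C4 from the other. The three-atom partner is `[CH:7]#[N+:6][NH-:3]`, a chain in which N3 carries the formal negative charge, N6 the formal positive charge, and C7 is the carbon end with one hydrogen. The two-atom partner is `CC[C:4]#[C:8]C(=O)OC`, an alkyne in which C4 bears the ethyl group and C8 bears the methyl ester group. The product is `CC[c:4]1[nH:3][n:6][cH:7][c:8]1C(=O)OC`, a ring of five atoms as drawn, with the ethyl group and the ester group on neighbouring ring carbons.

Reading the drawings against each other gives the list of changes. C7-C8 forms. N3-C4 forms. Those two new bonds join the ends of the chain to the two alkyne carbons, so the ring closes. Inside the partners, C7-N6 is drawn triple at the start and C8-C4 likewise, and neither is drawn triple in the product.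

A drawing tells nothing about the way there, and I take nothing on trust. Four things are open. Does the path run through one stage or several? Where on it does the transition state lie? How do the two new bonds stand relative to each other there? How high is the climb?

Before any figure can be weighed, its meaning has to be fixed. On bond orders: the bond orders are of Wiberg's kind, in the IAO basis. On energies: energies are given in electronic energy at B3LYP-D3(BJ)/def2-SVP in the gas phase, unless something else is named, and a barrier is counted from the complex of the two partners.

How many stages are there? By the computed profile, the path has a single stage.

Now to the reactant end of the path. What to look at there is the gap between C7 and C8, the gap between N3 and C4, and the energy that goes with them. In the calculation, 2% into the stretch of the path in which the bonds change, the electronic energy at B3LYP-D3(BJ)/def2-SVP in the gas phase stands at 12.1 kcal/mol above the complex of the two partners; C7-C8 is 2.58 Å long (bond order 0.07), N3-C4 is 2.67 Å long (0.07).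

The next thing to know is the place of the saddle point on this stretch. As computed, the transition state comes at 20% of the stretch of the path in which the bonds change. By a second measure, judged by how far the bond changes have come, the transition state is early.

A sceptic then asks whether one of the two contacts carries the saddle point alone. The bond orders there settle what can be settled: at the transition state, C7-C8 and N3-C4 are about equally far along.

Beyond the saddle point the same two distances remain the things to watch, along with the sign of the energy. At the middle of the stretch, 51% into the stretch of the path in which the bonds change, the electronic energy at B3LYP-D3(BJ)/def2-SVP in the gas phase stands at 4.3 kcal/mol below the complex of the two partners; C7-C8 is 1.83 Å long (bond order 0.74), N3-C4 is 2.19 Å long (0.56).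

Where does each new bond reach the midpoint of its own change? For the carbon-carbon contact, C7-C8 is half changed at 46% of the stretch of the path in which the bonds change. For the nitrogen-carbon contact, N3-C4 is half changed at 57% of that stretch.

The height of the climb remains. The path's own top corresponds to a barrier in electronic energy above the complex of the two partners at B3LYP-D3(BJ)/def2-SVP in the gas phase that comes to 14.0 kcal/mol. One model alone is thin ground for a height, and a second one on the same geometries yields a barrier in electronic energy above the complex of the two partners at ωB97M-V/def2-TZVP//B3LYP-D3(BJ)/def2-SVP in the gas phase that comes to 13.5 kcal/mol.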